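Question: how high is the barrier for the ring closure between `C[C:7](Cl)=[C:5]=O` and `CO[C@@H](C)[CH:2]=[O:8]`, and what does that number depend on?

Start with the drawn structures. C7 carries a methyl group and a chlorine and is doubly bonded to C5, which is doubly bonded to an oxygen of its own. C2 is the aldehyde carbon, doubly bonded to O8, and its neighbour is a stereocentre bearing a methyl and a methoxy group. In the product `CO[C@@H](C)[C@H:2]1[O:8][C:5](=O)[C@@:7]1(C)Cl` the C7-C2 bond forms and the C5-O8 bond forms, so a ring of four atoms closes. C7-C5 drops to a single bond, and C2-O8 drops to a single bond.

The forecaster reasoned that charge would separate at the saddle point and that the gas phase would stabilise it poorly. It reasoned that the chlorine on C7 should help, so that the climb would be eased against a plain ketene. For the reaction energy the forecaster reasoned that two new single bonds and an ester carbonyl would be offset by the cost of the small ring.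

A convention is needed here: what follows is electronic energy at ωB97M-V/def2-TZVP on geometries from B3LYP-D3(BJ)/def2-SVP in the gas phase wherever nothing else is named, with each barrier counted from the separated molecules. The calculation gives a 21.6 kcal/mol barrier in electronic energy above the separated molecules at ωB97M-V/def2-TZVP//B3LYP-D3(BJ)/def2-SVP in the gas phase. On the barrier, the blind forecast of 28.0 kcal/mol for the barrier in electronic energy above the separated molecules at ωB97M-V/def2-TZVP//B3LYP-D3(BJ)/def2-SVP in the gas phase came out 6.4 kcal/mol too high. On the reaction energy, the blind forecast of -20.0 kcal/mol for the reaction energy in electronic energy between the separate, relaxed molecules of the two sides at ωB97M-V/def2-TZVP//B3LYP-D3(BJ)/def2-SVP in the gas phase came out 20.7 kcal/mol too high.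

Now the kind of energy. Zero-point energy is the vibrational energy that a molecule keeps even in its lowest vibrational state. By the calculation, going from electronic energy to electronic energy with zero-point energy raises the barrier, counted from the separated molecules, by 1.2 kcal/mol. Next, going from electronic energy to enthalpy moves the barrier, counted from the separated molecules, by 0.5 kcal/mol, which counts as about the same. For the free energy, going from electronic energy to free energy (harmonic, 1 atm) raises the barrier, counted from the separated molecules, by 14.8 kcal/mol. With the other treatment of the low modes the calculation gives a 36.9 kcal/mol barrier in free energy (low modes after Grimme, 1 atm) above the separated molecules at ωB97M-V/def2-TZVP//B3LYP-D3(BJ)/def2-SVP in the gas phase. The other standard state gives a 34.5 kcal/mol barrier in free energy (harmonic, 1 M) above the separated molecules at ωB97M-V/def2-TZVP//B3LYP-D3(BJ)/def2-SVP in the gas phase, and with both changes the calculation gives a 35.0 kcal/mol barrier in free energy (low modes after Grimme, 1 M) above the separated molecules at ωB97M-V/def2-TZVP//B3LYP-D3(BJ)/def2-SVP in the gas phase.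

Then the level of theory. By the calculation, on this one geometry the barrier in electronic energy above the separated molecules in the gas phase comes to 17.7 kcal/mol at B3LYP-D3(BJ)/def2-SVP, 20.9 kcal/mol at M06-2X/def2-SVP, 23.6 kcal/mol at M06-2X/def2-TZVP, 19.6 kcal/mol at PBE0-D3(BJ)/def2-TZVP and 21.6 kcal/mol at ωB97M-V/def2-TZVP. Against the geometry's own level, going from B3LYP-D3(BJ)/def2-SVP to PBE0-D3(BJ)/def2-TZVP//B3LYP-D3(BJ)/def2-SVP, in electronic energy in the gas phase, raises the barrier by 1.9 kcal/mol. Likewise, going from B3LYP-D3(BJ)/def2-SVP to M06-2X/def2-SVP//B3LYP-D3(BJ)/def2-SVP, in electronic energy in the gas phase, raises the barrier by 3.1 kcal/mol. Finally, going from B3LYP-D3(BJ)/def2-SVP to M06-2X/def2-TZVP//B3LYP-D3(BJ)/def2-SVP, in electronic energy in the gas phase, raises the barrier by 5.9 kcal/mol.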